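Before any number is trusted, it pays to see what the drawn structures alone commit us to. The first partner is `CC[C:9]#[N+:5][CH2-:3]`. Its reacting atoms form a chain: the methylene carbon C3 carries a formal negative charge, the nitrogen N5 next to it a formal positive one, and C9 is triply bonded to N5. An ethyl group sits on C9; C3 carries only hydrogens. The second partner is `COC[CH:2]=[CH2:4]`, an alkene whose terminal methylene carbon is C4 and whose inner carbon C2 bears a methoxymethyl group. The product is `CC[C:9]1=[N:5][CH2:3][CH2:4][C@H:2]1COC`, a five-membered ring with a carbon-nitrogen double bond, in which the formal charges are gone.

Reading reactants against product, C9-C2 forms and C3-C4 forms. The substituted carbon of the one partner is joined to the substituted carbon of the other, and methylene meets methylene. Inside the alkene, C2-C4 drops to a single bond.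

What remains open cannot be read off a drawing. Does the path hold an intermediate? Where on it does the transition state lie? How far has each new bond come there? And how high is the climb?

A sceptic first wants to know what the numbers mean. On bonding, the bond orders are of Wiberg's kind, in the IAO basis. On energies, barriers are counted from the complex of the two partners; unless something else is named they are given in electronic energy, in the gas phase, at B3LYP-D3(BJ)/def2-SVP.

Take the question of an intermediate to begin with: the path runs in one stage.

Then the place of the saddle point has to be known, and what to look at there is the pair of carbon-carbon distances across the gap between the partners, each with its bond order. In the calculation, at 41% of the stretch of the path in which the bonds change the electronic energy at B3LYP-D3(BJ)/def2-SVP in the gas phase is 7.3 kcal/mol above the complex of the two partners, with C9-C2 at 2.45 Å (bond order 0.22), C3-C4 at 2.51 Å (0.24). As to how that position is to be judged, judged by how far the bond changes have come, the transition state is early. Which of the two contacts has come further at this point? By the computed bond orders, C3-C4 and C9-C2 are about equally far along at the transition state.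

One functional is one opinion, so the height deserves a second look. The path's own top corresponds to a barrier in electronic energy above the complex of the two partners at B3LYP-D3(BJ)/def2-SVP in the gas phase that comes to 7.3 kcal/mol. A single-point energy on the same geometries yields a barrier in electronic energy above the complex of the two partners at ωB97M-V/def2-TZVP//B3LYP-D3(BJ)/def2-SVP in the gas phase that comes to 8.3 kcal/mol.

Beyond the top, what has to be known is when each contact has changed by the midpoint measure. For the bond between the substituted carbons, C9-C2 reaches half of its change at 60% of the stretch of the path in which the bonds change. For the bond between the methylene carbons, C3-C4 reaches half of its change at 57% of that stretch.

What is left to check is the far end of the stretch: the two distances in the closing ring, their bond orders, and the energy relative to where the partners started. There, at 99% of the stretch of the path in which the bonds change the electronic energy at B3LYP-D3(BJ)/def2-SVP in the gas phase is 49.9 kcal/mol below the complex of the two partners, with C9-C2 at 1.76 Å (bond order 0.89), C3-C4 at 1.60 Å (0.96).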